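`C[N+:8](=[CH2:5])[CH2-:9].N#CC[C:2]#[CH:6]`

The ring of atoms in which the bonds change runs through C5, C6, C2, C9 and N8, five atoms drawn across two molecules: `C[N+:8](=[CH2:5])[CH2-:9].N#CC[C:2]#[CH:6]>>C[N:8]1[CH2:5][CH:6]=[C:2](CC#N)[CH2:9]1`. The step drawn here, read from left to right, is a 1,3-dipolar cycloaddition of an azomethine ylide to an alkyne. The ylide `[CH2:5]=[N+:8]([CH2-:9])C` carries a formal positive charge on N8 and a formal negative charge on C9, and a methyl group stands on N8. C5 and C9 are its two methylene ends. The alkyne `[CH:6]#[C:2]CC#N` is unsymmetrical as drawn: its terminal carbon C6 bears a hydrogen, and C2 bears a cyanomethyl group. The product `C[N:8]1[CH2:5][CH:6]=[C:2](CC#N)[CH2:9]1` is a single molecule, a five-membered ring with one nitrogen atom, and it carries no formal charge. Two bonds form, one at each end of the alkyne: C5-C6 is a new bond, and C9-C2 is a new bond. C5-N8, double in the ylide, drops to a single bond. C6-C2, triple in the alkyne, is double in the product. The geometries, the harmonic frequencies and the energies all come from one level, B3LYP-D3(BJ)/def2-SVP in the gas phase; for both reaction energies the reactant side's energy is taken off the product side's: a difference between the separate, relaxed molecules of the two sides; throughout this class two molecules become one. This step's reaction energy: -89.4 kcal/mol in electronic energy, -83.6 kcal/mol with zero-point energy; the correction is +5.8 kcal/mol. Zero-point energy is what vibrations hold even at absolute zero; two molecules end as one, so free motion has turned into further vibrations, and the product side holds more zero-point energy. Whatever the class, over 22,029 computed steps in which two molecules become one, the largest with 28 non-hydrogen atoms, the corrections centre on a median of +4.5 kcal/mol, with four in five between +3.4 kcal/mol and +5.6 kcal/mol; for a step whose class is not counted, that gives: electronic reaction energy plus 4.5 kcal/mol, margin 1.1 kcal/mol. That count is mostly of cycloadditions, though, and a whole class of any kind can lie outside its margin. For the 482 steps counted in this class alone the correction has a median of +4.8 kcal/mol and spans +4.2 kcal/mol to +5.8 kcal/mol in four cases of five; this step lies at the upper end of that range. With the class known, add 4.8 kcal/mol to a further step's electronic reaction energy to get the one with zero-point energy, with a margin of 1.0 kcal/mol, as far as that range reaches from the median; it is the correction's spread that the margin measures: how accurate the reaction energy is at this level is another matter. On this step, by the count of molecules alone, -89.4 kcal/mol plus 4.5 kcal/mol gives -84.9 kcal/mol, 1.3 kcal/mol from the computed -83.6 kcal/mol: outside the count's margin of 1.1 kcal/mol. By the class's rule the estimate is -89.4 kcal/mol plus 4.8 kcal/mol, or -84.6 kcal/mol: a gap of 1.0 kcal/mol to the computed -83.6 kcal/mol, inside that rule's margin of 1.0 kcal/mol; of the two the class's rule lands nearer.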